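Look first at what sits on the reacting atoms. You have four dienes, and the fluoro one is `[CH2:7]=[CH:1]/[CH:8]=[CH:5]/F`: a chain of four carbons, C5, C8, C1 and C7, with C8-C5 and C7-C1 drawn as its double bonds. C7 is a plain methylene end. C5 is the terminal carbon on the opposite side of the chain, and it carries the group that varies: fluoro here, methyl in `C=C/C=C/C`, bromo in `C=C/C=C/Br` and trifluoromethyl in `C=C/C=C/C(F)(F)F`. All four meet the same partner, `O=C1[CH:9]=[CH:3]C(=O)C(Cl)=C1`. Its reacting atoms are C3 and C9, two ring carbons that each bear one hydrogen and each stand next to a carbonyl carbon. The chlorine sits on a ring carbon that touches neither of them.

What has to happen in all four? C7-C9 forms and C5-C3 forms, and the reacting atoms make a ring of six atoms at the transition state. C7-C1, C8-C5 and C9-C3 each drop to a single bond, and C1-C8 rises to a double bond. Here is the fluoro member with its labels: `F/[CH:5]=[CH:8]/[CH:1]=[CH2:7].O=C1C=C(Cl)C(=O)[CH:3]=[CH:9]1>>O=C1C=C(Cl)C(=O)[C@@H:3]2[C@@H:5](F)[CH:8]=[CH:1][CH2:7][C@H:9]12`.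

So what differs? Only the group on C5, and C5 is itself a reacting atom. Sort the members as drawn and you get two pairs: fluoro and bromo put a halogen atom directly on C5, while methyl and trifluoromethyl put a carbon there.

What would a forecaster make of these drawings, with no numbers at hand? The forecaster reasoned that the quinone was strongly electron-poor and that the barrier would depend mainly on how electron-rich the diene was. The forecaster expected that the methyl group would enrich the diene mildly and give the lowest barrier. The trifluoromethyl group should deplete the diene and should give the highest barrier. The two halogens should fall between these, since each would pull through the bonds and donate back through its lone pairs. The forecaster argued that bromine would donate to the diene more effectively than fluorine (a mistake, since fluorine is the better lone-pair donor) and would pull less. The forecaster expected that the bromo member would come below the fluoro member.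

Now for energies. Unless something else is named, an energy here is an electronic energy at ωB97M-V/def2-TZVP on geometries from B3LYP-D3(BJ)/def2-SVP in the gas phase, and a barrier is counted from the separated molecules. Each member's transition state is the exo one; the endo paths are not compared here.

How high are the four barriers? The blind forecast that the barriers would rise in the order the methyl member, the bromo member, the fluoro member and the trifluoromethyl member holds as far as the calculation tells them apart: in rising order of the barrier in electronic energy above the separated molecules at ωB97M-V/def2-TZVP//B3LYP-D3(BJ)/def2-SVP in the gas phase: the methyl member, 13.9 kcal/mol; the fluoro member, 16.6 kcal/mol, and the bromo member, 17.1 kcal/mol, about the same; the trifluoromethyl member, 19.6 kcal/mol. Across the series the calculation finds a range of 5.7 kcal/mol between the lowest and the highest value of the barrier in electronic energy above the separated molecules at ωB97M-V/def2-TZVP//B3LYP-D3(BJ)/def2-SVP in the gas phase in the series.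

Let us take one quantity at a time, and you can hold each beside those barriers. Start with the reaction energies. In rising order of the reaction energy in electronic energy between the separate, relaxed molecules of the two sides at ωB97M-V/def2-TZVP//B3LYP-D3(BJ)/def2-SVP in the gas phase: the bromo member, -46.3 kcal/mol, and the trifluoromethyl member, -45.9 kcal/mol, and the fluoro member, -45.4 kcal/mol, about the same; the methyl member, -44.0 kcal/mol.

Next come the bond orders. Bond orders are Wiberg bond orders in the IAO basis, at B3LYP-D3(BJ)/def2-SVP. Where do the saddle points stand on the way from reactants to product? The transition state is early in all four members.

Take C7-C9, the bond that starts from the methylene end: C7-C9 has covered 38% of the way to its product bond order at the transition state of the fluoro member, and C7-C9 has covered 45% of the way to its product bond order at the transition state of the methyl member. For the bromo and trifluoromethyl members, C7-C9 has covered 42% of the way to its product bond order at the transition state of the bromo member, and C7-C9 has covered 38% of the way to its product bond order at the transition state of the trifluoromethyl member.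

Now turn to C5-C3, the bond that starts from the carbon bearing the group: C5-C3 has covered 30% of the way to its product bond order at the transition state of the fluoro member, and C5-C3 has covered 29% of the way to its product bond order at the transition state of the methyl member. For the remaining pair, C5-C3 has covered 30% of the way to its product bond order at the transition state of the bromo member, and C5-C3 has covered 32% of the way to its product bond order at the transition state of the trifluoromethyl member.

What does a ruler tell you at the same point? The optimised structures have C7-C9 at 2.18 Å and C5-C3 at 2.33 Å at the transition state of the fluoro member, and also C7-C9 at 2.09 Å and C5-C3 at 2.43 Å at the transition state of the methyl member. The other two have C7-C9 at 2.12 Å and C5-C3 at 2.38 Å at the transition state of the bromo member, and C7-C9 at 2.18 Å and C5-C3 at 2.35 Å at the transition state of the trifluoromethyl member.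

And the length of C7-C9 at the transition state, does it go along with the barrier?

Among the four members, in every pair that differs in both, the lower barrier in electronic energy above the separated molecules at ωB97M-V/def2-TZVP//B3LYP-D3(BJ)/def2-SVP in the gas phase goes with the shorter C7-C9 distance at the transition state; in two further pairs the barrier differs though that distance does not.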